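At the reactant end of the path, before any bond has started to change, two molecules stand side by side: the carbodiimide `CN=C=NC` and the carboxylic acid `O=C(O)c1cccc(C(F)(F)F)c1`. With its reacting atoms labelled, the step is drawn as `CN=[C:3]=[N:2]C.FC(F)(F)c1cccc([C:9](=[O:6])[OH:7])c1>>C/N=[C:3](/[NH:2]C)[O:6][C:9](c1cccc(C(F)(F)F)c1)=[O:7]`. The step drawn here, read from left to right, is an addition of a carboxylic acid to a carbodiimide over a ring of six, giving the O-acylisourea.

What does the carbodiimide bear at its reacting atoms? C3 is the central carbon of the nitrogen-carbon-nitrogen unit, double-bonded to N2 on one side and to the second nitrogen on the other. C3 carries no hydrogen and no group of its own. N2 bears a methyl group. The second nitrogen, which has no label, bears the other methyl group.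

And the acid? C9 is the carboxyl carbon. It holds O6 by a double bond and O7 by a single bond, and H7 sits on O7. The remaining bond of C9 goes to a benzene ring. A trifluoromethyl group stands on that ring, meta to the carboxyl group, so it sits on none of the reacting atoms.

Which bonds form and which break? Two bonds form and one breaks. O7-H7 breaks and N2-H7 forms, which carries H7 from the oxygen of the acid to a nitrogen of the carbodiimide. C3-O6 forms, which joins the two molecules through the carbonyl oxygen of the acid. All three changes belong to the same step as drawn.

What becomes of the bonds that remain between these atoms? N2-C3 drops to a single bond. O6-C9 drops to a single bond. C9-O7 rises to a double bond. The two oxygens of the acid thereby exchange their roles: O6 becomes the bridging oxygen and O7 the carbonyl oxygen.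

What does the product look like as drawn? C3 now has three neighbours: N2, which carries its methyl group and the former H7; O6; and the second nitrogen, which keeps its double bond to C3 and its methyl group. O6 links C3 to C9, and C9 still bears the benzene ring with its trifluoromethyl group.

Where on the path between these two structures does the saddle point lie, and how does this step stand among its like?

A bond's progress is the share made of its change in Wiberg bond order from end to end of the path; the energies, electronic, in the gas phase, at B3LYP-D3(BJ)/def2-SVP, count from the complex of the two partners. The barrier comes to 13.8 kcal/mol, the reaction energy to -5.9 kcal/mol. The saddle point has N2-H7 at 1.13 Å (bond order 0.59), C3-O6 at 2.13 Å (bond order 0.21) and O7-H7 at 1.40 Å (bond order 0.27). There the three forming and breaking bonds have come 51% of their way on the mean; in its class, 47 steps computed alike, the median is 48% and eight of ten lie between 43% and 51%: this step lies at the upper edge of that span, within a point of its end. Halved at the median of their reaction energies, -5.9 kcal/mol, these steps show a median of 47% at the saddle points of the more downhill half and of 50% in the other half: in this class the bonds have come less far at the saddle points of the more downhill steps; this step is of the more downhill half. Three classes, computed alike and ordered by their median reaction energies, each with that median and, behind it, the median of how far the bonds have come at its saddle points: 231 steps of the kind a diimide reduction of an alkene: -71.4 kcal/mol, 21%; 205 steps of the kind a concerted [3,3] rearrangement of an O-allylic thiono compound to the S-allylic thiolo compound: -11.7 kcal/mol, 42%; this step's own class, 47 steps: -5.9 kcal/mol, 48%. In this step's class the bonds have come within 5 points of the class's median in eight of ten or more of the steps: so much to allow for on a next step of the class; less far the more downhill that next step is.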